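What does the barrier of this step come to, and how does the figure change when the same structures are evaluated at other levels of theory? The step is drawn as `Cl/[CH:9]=[CH:2]/[CH:6]=[CH2:3].O=C(C(F)(F)F)[C:4]1=[CH:7]CCC1>>O=C(C(F)(F)F)[C@@:4]12CCC[C@@H:7]1[C@@H:9](Cl)[CH:2]=[CH:6][CH2:3]2`. In the first molecule, C9 carries the chlorine atom and stands at one end of the four-carbon chain C9, C2, C6, C3. The other end, C3, is a methylene end with no substituent. In the second molecule, C4 carries a carbonyl group whose carbon bears a trifluoromethyl group, and C4 is double-bonded to C7. Both of these atoms belong to a ring of five atoms, and C7 bears one hydrogen.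

Two bonds form: C3-C4 and C9-C7. C3-C6, C2-C9 and C4-C7 each drop to a single bond, and C2-C6 rises to a double bond. A new ring of six atoms closes through C3, C4, C7, C9, C2 and C6, and it shares C4-C7 with the ring of five atoms. In the product the chlorine atom is still on C9 and the carbonyl group is still on C4.

The step drawn here, read from left to right, is a Diels-Alder reaction. The group on the reacting carbon of the ring sits under the diene's two inner atoms, and the ring that holds the reacting double bond points away from them.

Three things are open. How high does the saddle point of this step lie above the separated molecules? How much does that height depend on the level used for the energy? And where does the step lead?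

Unless something else is named, an energy here is an electronic energy at ωB97M-V/def2-TZVP on geometries from B3LYP-D3(BJ)/def2-SVP in the gas phase and a barrier is counted from the separated molecules. For the saddle point of this step the calculation finds a 16.6 kcal/mol barrier above the separated molecules, in electronic energy at ωB97M-V/def2-TZVP//B3LYP-D3(BJ)/def2-SVP in the gas phase.

What do the other levels make of the same structures? With the saddle point and the minima on both sides kept as optimised at B3LYP-D3(BJ)/def2-SVP, the barrier in electronic energy above the separated molecules in the gas phase comes to 9.0 kcal/mol at B3LYP-D3(BJ)/def2-SVP, 15.7 kcal/mol at ωB97X-D/6-311+G(d,p), 13.1 kcal/mol at ωB97X-D/def2-SVP, 18.7 kcal/mol at ωB97X-D/def2-TZVP and 16.6 kcal/mol at ωB97M-V/def2-TZVP. Each of these levels can be set against the one that supplied the geometries. Taken in turn, from B3LYP-D3(BJ)/def2-SVP to ωB97X-D/6-311+G(d,p)//B3LYP-D3(BJ)/def2-SVP the barrier, counted from the separated molecules, rises by 6.7 kcal/mol; both barriers are in electronic energy in the gas phase. Next, from B3LYP-D3(BJ)/def2-SVP to ωB97X-D/def2-SVP//B3LYP-D3(BJ)/def2-SVP the barrier, counted from the separated molecules, rises by 4.1 kcal/mol; both barriers are in electronic energy in the gas phase. Then, from B3LYP-D3(BJ)/def2-SVP to ωB97X-D/def2-TZVP//B3LYP-D3(BJ)/def2-SVP the barrier, counted from the separated molecules, rises by 9.7 kcal/mol; both barriers are in electronic energy in the gas phase.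

Now the far end of the path, the product with its new ring. The path ends with a -31.7 kcal/mol reaction energy between the minima at the two ends of the path, in electronic energy at B3LYP-D3(BJ)/def2-SVP in the gas phase. The same path has a -36.3 kcal/mol reaction energy between the minima at the two ends of the path, in electronic energy at ωB97M-V/def2-TZVP//B3LYP-D3(BJ)/def2-SVP in the gas phase.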